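`C[C:9]1=[CH:2][CH:1]=[C:5](c2ccc(Cl)cc2)[CH2:3][S:10](=O)(=O)[CH2:6]1`

C3-S10 and C6-S10 are the two bonds that have to break in `C[C:9]1=[CH:2][CH:1]=[C:5](c2ccc(Cl)cc2)[CH2:3][S:10](=O)(=O)[CH2:6]1>>C[C:9](/[CH:2]=[CH:1]\[C:5](c1ccc(Cl)cc1)=[CH2:3])=[CH2:6].O=[S:10]=O`, and no atoms that stand apart in the reactant are joined in the products. As drawn, from left to right, this step is a cheletropic loss of sulfur dioxide from a 2,7-dihydrothiepine 1,1-dioxide to a hexa-1,3,5-triene whose middle double bond is cis along the chain. The reactant is a seven-membered ring, made up of S10, C3, C5, C1, C2, C9 and C6 in that order. S10 carries two oxygens, each drawn with a double bond, and its ring neighbours are C3 and C6. Both of those carbons are methylene groups with two hydrogens each. The ring holds two double bonds, C5-C1 and C2-C9, linked through the single bond C1-C2. C5 carries a para-chlorophenyl group and is bonded to C3. C9 carries a methyl group and is bonded to C6. C1 and C2 bear one hydrogen each. S10 leaves with its two oxygens as sulfur dioxide, and the other product is an open chain of six carbons running from C3 to C6. In that chain, C3-C5 rises to a double bond, C1-C2 rises to a double bond, and C9-C6 rises to a double bond. C5-C1 drops to a single bond, and C2-C9 drops to a single bond. C3 and C6 are now methylene ends, each with a carbon-carbon double bond where its bond to sulfur stood. In this class one molecule passes through the saddle point; level, geometries and harmonic frequencies: B3LYP-D3(BJ)/def2-SVP, gas phase; both barriers count from the reactant at its lowest located minimum. No vibration is ever at rest; what all of them keep at absolute zero is the zero-point energy, and its change enters the barrier. In electronic energy the barrier is 23.2 kcal/mol, with zero-point energy 20.4 kcal/mol: this step's correction comes to -2.8 kcal/mol. Counted over 109 of the class's steps, the correction has a median of -2.7 kcal/mol; the middle four fifths reach from -3.0 kcal/mol to -2.5 kcal/mol; the step told here lies inside that range. The rule to carry over: electronic barrier less 2.7 kcal/mol gives the barrier with zero-point energy, within 0.3 kcal/mol for at least four in five counted steps. The rule's answer for this step is 20.5 kcal/mol, the calculated barrier 20.4 kcal/mol; they part by 0.1 kcal/mol: inside the margin. On the same geometries the more reliable ωB97M-V/def2-TZVP gives this step an electronic barrier of 39.7 kcal/mol.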